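I start with what is drawn: `C[C:6]([O:2][C@H:4](Cl)[CH:7]=[CH2:3])=[CH2:5]`. O2 links two carbons. C6 carries a methyl group and a double bond to the methylene C5. C4 carries a chlorine and the vinyl group made of C7 and C3. The product is `C[C:6](=[O:2])[CH2:5][CH2:3]/[CH:7]=[CH:4]/Cl`. I commit to the bonds. C5-C3 forms. O2-C4 breaks. C6-O2 rises to a double bond, and C4-C7 rises to a double bond. C5-C6 drops to a single bond, and C7-C3 drops to a single bond. The reacting atoms form a ring of six atoms at the saddle point, in a chair.

How high is the climb? The forecaster reasoned that the methyl group on C6 should steady positive character at the breaking ether bond and bring the barrier down a little. It reasoned that the chlorine on C4 should work against positive character there and push the barrier up somewhat, and it thought that a chlorine lone pair could partly compensate. For the reaction energy, the forecaster argued that a strong carbonyl double bond would replace the weaker bonding of the enol ether. It thought that a carbon-carbon pi bond traded for a sigma bond would add to the release. It expected the chlorine's conjugation in the product and the lost enol ether conjugation to offset each other roughly.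

Now I need a convention: energies are given in electronic energy at ωB97M-V/def2-TZVP//B3LYP-D3(BJ)/def2-SVP in the gas phase, unless something else is named, and a barrier is counted from the reactant at its lowest located minimum. On that footing the calculation finds a barrier of 34.6 kcal/mol in electronic energy above the reactant at its lowest located minimum at ωB97M-V/def2-TZVP//B3LYP-D3(BJ)/def2-SVP in the gas phase. Against that figure, the blind forecast of 28.0 kcal/mol for the barrier in electronic energy above the reactant at its lowest located minimum at ωB97M-V/def2-TZVP//B3LYP-D3(BJ)/def2-SVP in the gas phase was 6.6 kcal/mol too low. The blind forecast of -19.0 kcal/mol for the reaction energy in electronic energy between the separate, relaxed molecules of the two sides at ωB97M-V/def2-TZVP//B3LYP-D3(BJ)/def2-SVP in the gas phase was 0.3 kcal/mol too low, which counts as a hit.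

The starting point of the count comes next. The path itself ends in a minimum of its own, and from there I get a barrier of 30.8 kcal/mol in electronic energy above the minimum at the reactant end of the path at ωB97M-V/def2-TZVP//B3LYP-D3(BJ)/def2-SVP in the gas phase.

Then the level. I keep the geometries and change only the energy: on the geometries optimised at B3LYP-D3(BJ)/def2-SVP, the saddle point's and those of the minima on both sides, the barrier in electronic energy above the reactant at its lowest located minimum in the gas phase comes to 30.9 kcal/mol at B3LYP-D3(BJ)/def2-SVP, 28.9 kcal/mol at B3LYP-D3(BJ)/6-31G(d), 35.3 kcal/mol at M06-2X/6-311+G(d,p), 35.5 kcal/mol at M06-2X/6-31G(d) and 34.6 kcal/mol at ωB97M-V/def2-TZVP. I take the shifts one at a time. Going from B3LYP-D3(BJ)/def2-SVP to B3LYP-D3(BJ)/6-31G(d)//B3LYP-D3(BJ)/def2-SVP, in electronic energy in the gas phase, lowers the barrier, counted from the reactant at its lowest located minimum, by 1.9 kcal/mol. Going from B3LYP-D3(BJ)/def2-SVP to M06-2X/6-311+G(d,p)//B3LYP-D3(BJ)/def2-SVP, in electronic energy in the gas phase, raises the barrier, counted from the reactant at its lowest located minimum, by 4.4 kcal/mol. Going from B3LYP-D3(BJ)/def2-SVP to M06-2X/6-31G(d)//B3LYP-D3(BJ)/def2-SVP, in electronic energy in the gas phase, raises the barrier, counted from the reactant at its lowest located minimum, by 4.6 kcal/mol.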